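The forecaster could see the two drawn structures and the bonds that change, and it could see no number from the calculation. The step as drawn is `Fc1ccccc1[C:9]#[N+:3][O-:5].C[C:1]#[C:2]C>>C[c:1]1[c:9](-c2ccccc2F)[n:3][o:5][c:2]1C`. The step drawn here, read from left to right, is a 1,3-dipolar cycloaddition of a nitrile oxide to an alkyne. Partner A is `[O-:5][N+:3]#[C:9]c1ccccc1F`, which bears N3, O5 and C9, and partner B is `C[C:1]#[C:2]C`, which bears C1 and C2.

Partner A has a triple bond between C9 and N3, with O5 on N3, a formal plus charge on N3 and a formal minus charge on O5. C9 also carries a benzene ring, and a fluorine sits on the ring carbon next to the point of attachment. Partner B has a methyl group on each end of its triple bond between C1 and C2. Two bonds form, C9-C1 and O5-C2, and these close a ring of five atoms: C1, C2, O5, N3 and C9.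

The forecaster judged the fluorine a weak pull on the dipole orbitals. It reasoned that the alkyne would be a modest partner and that the orbital gap would be moderate. It thought the methyl groups would add a small cost against the aryl group and the oxygen. The forecaster expected the two partners to gain some stabilization in a complex before the climb. The barrier estimate would rest on these points and would be counted from that complex. The forecaster argued that closing the new ring would release much energy, so the saddle point should look like the separated partners. It concluded that the transition state would be early, with long forming bonds. The forecaster reasoned that the carbon end of the dipole would pair better with an alkyne carbon, so C9-C1 should be the shorter forming bond and O5-C2 the longer one.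

What does the saddle point look like once the calculation has found it? The optimised transition state has a C9-C1 distance of 2.24 Å at the transition state. The forecast of 2.20 Å for C9-C1 came out 0.04 Å too short, which counts as a hit. The forming bond on the oxygen side shows an O5-C2 distance of 2.33 Å. The forecast of 2.42 Å for O5-C2 came out 0.09 Å too long, which counts as a hit. For a sense of scale, the finished ring has a C9-C1 distance of 1.44 Å at the product end of the path and an O5-C2 distance of 1.35 Å.

Distances are only part of what I want to know about a bond. For the bonding, charges are IAO charges and bond orders are Wiberg bond orders in the IAO basis, at B3LYP-D3(BJ)/def2-SVP. How far has the bonding moved by this point? The two new bonds show a bond order of 0.26 for C9-C1 at the transition state and a bond order of 0.19 for O5-C2. Among the bonds already present, the calculation has a bond order of 1.41 for N3-O5, a bond order of 2.08 for C9-N3 and a bond order of 2.52 for C1-C2. C9-C1 stands at 21% of its change in bond order, and O5-C2 stands at 17% of its change in bond order. On average the two forming bonds stand at 19% of their change in bond order. The blind forecast that the transition state would be early holds: this is an early transition state. Along the path the bonds change in one stage.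

What about the orbitals of the two partners? Partner A has the HOMO of partner A at -6.6 eV at B3LYP-D3(BJ)/def2-SVP and the LUMO of partner A at -1.7 eV at B3LYP-D3(BJ)/def2-SVP. Partner B has the HOMO of partner B at -6.8 eV at B3LYP-D3(BJ)/def2-SVP and the LUMO of partner B at 1.5 eV at B3LYP-D3(BJ)/def2-SVP. Setting the two against each other, the gap from the HOMO of partner B to the LUMO of partner A at B3LYP-D3(BJ)/def2-SVP, 5.0 eV, is smaller than the gap from the HOMO of partner A to the LUMO of partner B at B3LYP-D3(BJ)/def2-SVP, 8.1 eV.

Which way does the charge go? Partner A has taken up 0.04 e of charge at the transition state, and partner B has given up 0.04 e of charge at the transition state. At C2 the calculation has a charge of -0.06 e on C2 at the reactant end of the path and a charge of 0.00 e on C2 at the transition state. At O5 the pair of values is a charge of -0.36 e on O5 at the reactant end of the path and a charge of -0.32 e on O5 at the transition state.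

Now for the part that anyone planning a reaction turns to, the energy. Unless something else is named, barriers are counted from the complex of the two partners and given in electronic energy, in the gas phase, at ωB97M-V/def2-TZVP//B3LYP-D3(BJ)/def2-SVP. What does it cost to pull each partner out of its resting shape? The electronic distortion energy of partner A at B3LYP-D3(BJ)/def2-SVP in the gas phase, 19.1 kcal/mol, is larger than that of partner B, 8.4 kcal/mol. The contact between the distorted partners is the other side of the ledger, with an electronic interaction energy of -14.9 kcal/mol between the two distorted partners at the transition state at B3LYP-D3(BJ)/def2-SVP in the gas phase. The step as a whole comes with a -78.2 kcal/mol reaction energy between the minima at the two ends of the path, in electronic energy at ωB97M-V/def2-TZVP//B3LYP-D3(BJ)/def2-SVP in the gas phase. One figure for the climb is a barrier that comes to 12.7 kcal/mol above the separated molecules, in electronic energy at B3LYP-D3(BJ)/def2-SVP in the gas phase. The figure that counts here is a barrier that comes to 21.8 kcal/mol above the complex of the two partners, in electronic energy at ωB97M-V/def2-TZVP//B3LYP-D3(BJ)/def2-SVP in the gas phase. The blind forecast of 14.0 kcal/mol for the barrier in electronic energy above the complex of the two partners at ωB97M-V/def2-TZVP//B3LYP-D3(BJ)/def2-SVP in the gas phase came out 7.8 kcal/mol too low.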